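The diene `[CH2:5]=[C:2](OC)[C:1](=[CH2:7])OC` bears a methoxy group on each of its two inner carbons, C1 and C2, and its two ends, C5 and C7, are unsubstituted methylene carbons. Each reacting end therefore stands next to a carbon with a methoxy group: C5 is bonded to C2, and C7 is bonded to C1. The aldehyde `[O:8]=[CH:4]CC(F)F` has a carbonyl carbon, C4, that is double-bonded to O8 and bonded to one hydrogen and to a methylene group. That methylene group leads on to a carbon with two fluorine atoms, and the whole chain on C4 is a difluoroethyl group. O8, the other reacting atom of the aldehyde, carries no substituent at all.

With labels on the reacting atoms, the reaction is `CO[C:2](=[CH2:5])[C:1](OC)=[CH2:7].FC(F)C[CH:4]=[O:8]>>CO[C:2]1=[C:1](OC)[CH2:7][O:8][C@H:4](CC(F)F)[CH2:5]1`. Two bonds form, C5-C4 and C7-O8, and they close a six-membered ring of C2, C1, C7, O8, C4 and C5. In the same step C2-C1 rises to a double bond, while C5-C2, C1-C7 and C4-O8 each drop to a single bond. The product `CO[C:1]1=[C:2](OC)[CH2:5][C@@H:4](CC(F)F)[O:8][CH2:7]1` has both methoxy groups on its ring double bond, and C4 is now a stereocentre that carries the difluoroethyl group beside the ring oxygen.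

The fork lies in no bond: both paths make the same two bonds, lead to the same product and go by the names endo and exo. On each path the reacting atoms form a ring of six atoms at the transition state.

The forecaster reasoned that the difluoroethyl group would be the whole question. It reasoned that this saturated chain would offer no conjugation to the diene ends. It thought that a balance of repulsion and attraction between chain and diene would remain. The forecaster judged that the repulsive part would be small. It argued that the attractive contacts of the fluorinated chain with the diene and its methoxy oxygens should slightly outweigh that repulsion under a dispersion-aware functional. The forecaster expected that the two barriers would lie close and that the endo path would have the lower one.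

Unless something else is named, an energy here is an electronic energy at ωB97M-V/def2-TZVP on geometries from B3LYP-D3(BJ)/def2-SVP in the gas phase and a barrier is counted from the separated molecules. On the order of the two barriers, the blind forecast that the endo path would have the lower barrier holds: the barrier in electronic energy above the separated molecules at ωB97M-V/def2-TZVP//B3LYP-D3(BJ)/def2-SVP in the gas phase on the endo path, 26.4 kcal/mol, is lower than that on the exo path, 27.5 kcal/mol. The blind forecast of 1.2 kcal/mol for the gap by which the endo path would lie below the other, both barriers taken in electronic energy above the separated molecules at ωB97M-V/def2-TZVP//B3LYP-D3(BJ)/def2-SVP in the gas phase, came out 0.1 kcal/mol too large, which counts as a hit.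

In the calculation, the barrier in electronic energy above the separated molecules at ωB97M-V/def2-TZVP//B3LYP-D3(BJ)/def2-SVP in the gas phase of the exo path lies 1.1 kcal/mol above that of the endo path. With that gap, the endo path is favoured over the exo path, of the paths computed. The levels tried differ in the path they name.

How far have the two new bonds come at the transition states? The bond orders are of Wiberg's kind, in the IAO basis, at B3LYP-D3(BJ)/def2-SVP. Along the path, the transition state is central in both paths. C5-C4 is further along than C7-O8 at the endo transition state, and at the exo transition state, C7-O8 is less advanced than C5-C4. The two paths are about the same in the C5-C4 distance, the C7-O8 distance, the share of its change in bond order that C5-C4 has made and the share of its change in bond order that C7-O8 has made, all at the transition state.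

Both paths end in the one product, and for the step as a whole, the reaction energy in electronic energy between the separate, relaxed molecules of the two sides at ωB97M-V/def2-TZVP//B3LYP-D3(BJ)/def2-SVP in the gas phase on the endo path, -22.0 kcal/mol, and that on the exo path, -22.0 kcal/mol, are about the same. A second pair of barriers comes from the geometry's own level: the barrier in electronic energy above the separated molecules at B3LYP-D3(BJ)/def2-SVP in the gas phase on the endo path, 20.8 kcal/mol, and that on the exo path, 20.6 kcal/mol, are about the same.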